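`Br/[CH:3]=[CH:7]/[CH:8]=[CH2:4].CC/[CH:5]=[CH:1]/C=O>>CC[C@H:5]1[C@@H:3](Br)[CH:7]=[CH:8][CH2:4][C@@H:1]1C=O`

`Br/[CH:3]=[CH:7]/[CH:8]=[CH2:4].O=C/[CH:1]=[CH:5]/Cl>>O=C[C@H:1]1[CH2:4][CH:8]=[CH:7][C@H:3](Br)[C@@H:5]1Cl`

The pair shown is made of two reactions of a single class: from left to right as drawn, a Diels-Alder reaction each time.

The ethyl member and the chloro member have one diene in common on the left-hand side, the chain C3, C7, C8, C4 with a bromine atom on C3, and each has a single molecule on the right-hand side. The second molecule on the left of the ethyl member has a double bond between C5 and C1, with a formyl group on C1 and an ethyl group on C5. The second molecule on the left of the chloro member carries a chlorine atom on C5 in place of that ethyl group. The right-hand side of each reaction has two bonds that its left-hand side lacks, C4-C1 and C3-C5, and these close a six-membered ring of C1, C4, C8, C7, C3 and C5. C4-C8, C7-C3 and C1-C5 each drops to a single bond, and C8-C7 rises to a double bond. The one changed group is the substituent on C5, and C5 is itself an atom whose bonds change. On the left that group stands on a carbon of the double bond to C1. On the right it stands on a ring carbon bonded to C1 and C3.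

One definition serves both members: right-hand side less left-hand side, taken between the separate, relaxed molecules of the two sides; the reaction energies compared come from the single level B3LYP-D3(BJ)/def2-SVP, for the gas phase; the structures of reactants and products were optimised once, at B3LYP-D3(BJ)/def2-SVP, and their harmonic frequencies come from that level too; reaction energies are ranked with their signs, the more negative being the lower, and not ranked at 1.0 kcal/mol or less apart; in the free energies the temperature is 298.15 K and each molecule is an ideal gas at 1 atm; two molecules end as one in both reactions: translation and rotation are given up for vibration, a loss of entropy that the free energy counts and the electronic energy does not. In electronic energy the ethyl member shows a reaction energy of -43.4 kcal/mol, the chloro member one of -45.5 kcal/mol: the chloro member is lower in reaction energy by 2.1 kcal/mol. In free energy, -23.9 kcal/mol is computed as the reaction energy of the ethyl member, -26.6 kcal/mol as that of the chloro member; the difference comes to 2.7 kcal/mol, and the lower value belongs to the chloro member. Subtracting the ethyl member's reaction energy from the chloro member's gives the energy of a formal exchange: the chloro member's reaction forwards, the ethyl member's backwards. As the kind of energy changes, the ethyl member's reaction energy shifts by +19.5 kcal/mol, the chloro member's by +18.9 kcal/mol: the difference goes from -2.1 kcal/mol to -2.7 kcal/mol, a change of 0.6 kcal/mol. The count for this class covers 3,577 pairs built from 3,821 reactions: the median sizes are 18.9 kcal/mol for the shift of a reaction energy and 0.4 kcal/mol for the change of a difference; in eight pairs out of ten the change stays at 0.8 kcal/mol or less; 2,301 pairs can be ranked in electronic energy, and in free energy the ranking is unchanged in 2,071, reversed in none and lost, as too close, in 230; this pair was itself counted. For a pair of the class that was not counted, take the difference in free energy to be its value in electronic energy: within 0.8 kcal/mol of that value eight times out of ten; the ranking is kept in 2,071 of 2,301 ranked pairs; for a single reaction energy the median shift is 18.9 kcal/mol, two times the difference's 0.4 kcal/mol or more; the 0.8 kcal/mol reflects how the differences scatter, not how accurate the harmonic treatment is. This pair's own difference changes by 0.6 kcal/mol between the two settings, within the rule's 0.8 kcal/mol; the ranking is the same both times: the chloro member lies lower in electronic energy and in free energy.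

How often such an estimate holds was counted on some computed cases of the class; for further cases it may hold less often.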